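`C[CH:3]=[O:1].[H]/N=[CH:9]\[NH2:2]`

A methyl group sits on the carbonyl carbon C3 of acetaldehyde, which also bears one hydrogen and the carbonyl oxygen O1; in formamidine, C9 carries the hydrogen H9, the amino nitrogen N2 and a doubly bonded imine nitrogen with its own hydrogen: `C[CH:3]=[O:1].[H]/N=[CH:9]\[NH2:2]>>C[CH2:3][OH:1].N=[C:9]=[NH:2]`. A carbon-hydrogen bond forms, a hydrogen-oxygen bond forms, a carbon-hydrogen bond breaks, a hydrogen-nitrogen bond breaks, a carbon-nitrogen single bond becomes a double bond and a carbon-oxygen double bond becomes a single bond: this step and the other members of its class, steps that start from two molecules, taken from a public data set and computed anew, share this pattern of bonds. For the class it counts which bonds change and which of them share an atom, nothing else in the molecules; no member has more than 9 non-hydrogen atoms. Both molecules are neutral as drawn. N2 carries H2 and a second hydrogen. Acetaldehyde is the partner that takes up two hydrogens, and formamidine is the partner that gives them up. H9 moves from carbon to carbon: H9-C9 breaks and C3-H9 forms. H2 moves from nitrogen to oxygen: N2-H2 breaks and O1-H2 forms. C3-O1 drops to a single bond, and N2-C9 rises to a double bond. At the saddle point the reacting atoms form a ring of six atoms, running C3, H9, C9, N2, H2, O1. The products are ethanol, where C3 now bears two hydrogens and O1 bears a hydrogen, and carbodiimide, where C9 now bears two carbon-nitrogen double bonds and no hydrogen. Both barriers are electronic energies in the gas phase, counted from the separated molecules, on geometries from B3LYP-D3(BJ)/def2-SVP. +2.4 kcal/mol: by so much this step's barrier moves from M06-2X/def2-TZVP, 44.1 kcal/mol, to ωB97M-V/def2-TZVP, 46.5 kcal/mol. The class's own record, 47 steps computed alike: a median move of +1.3 kcal/mol, eight of ten from +0.7 kcal/mol to +2.2 kcal/mol: this step lies over the upper end of that span. The barrier at ωB97M-V/def2-TZVP of a next step computed alike is estimated by its barrier at M06-2X/def2-TZVP with the class's median added, give or take 0.9 kcal/mol: of the steps counted, eight of ten or more bear that out. This step itself: 44.1 kcal/mol at M06-2X/def2-TZVP against 46.5 kcal/mol at ωB97M-V/def2-TZVP, 2.4 kcal/mol apart; with the median added 45.4 kcal/mol, 1.1 kcal/mol apart: outside the allowance. The 47 steps counted include this step.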